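`O=[C:7]([CH:2]=[N+:6]=[N-:1])[CH2:3]CC(F)(F)F>>[N:1]#[N:6].O=[C:7]=[CH:2][CH2:3]CC(F)(F)F`

`O=[C:7]([CH:2]=[N+:6]=[N-:1])[CH2:3]CC1CCC1>>[N:1]#[N:6].O=[C:7]=[CH:2][CH2:3]CC1CCC1`

As drawn, from left to right, either reaction is a Wolff rearrangement.

What stays the same in both reactions is the working end of the molecule: a diazo ketone, with a terminal diazo group on one side of the carbonyl and a saturated chain on the other. In the trifluoromethyl member and the cyclobutyl member alike, C2 carries the diazo nitrogens N6 and N1 and one hydrogen, and it is bonded to the carbonyl carbon C7. C7 also holds the chain through the methylene carbon C3. C2-N6 breaks, and N1 and N6 leave as a molecule of nitrogen. C3-C7 breaks and C3-C2 forms, which shifts the chain from the carbonyl carbon to the old diazo carbon. C7-C2 rises to a double bond, and N1-N6 to a triple bond. The other product is a ketene, with C7 double-bonded to oxygen and to C2, and C2 carrying the chain and one hydrogen. From C3 the chain runs to an unlabelled methylene, and the changed group hangs on that methylene: a trifluoromethyl group in the trifluoromethyl member, a cyclobutyl group in the cyclobutyl member. The cyclobutyl group is a saturated ring of four carbons. Neither group sits on a reacting atom, but each sits on an atom next to one: the group's own first carbon stands two bonds away from C3.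

All barriers here come from one level, B3LYP-D3(BJ)/def2-SVP, in the gas phase; the geometries come from B3LYP-D3(BJ)/def2-SVP for both kinds of energy, the harmonic frequencies from the same level; a barrier means, for both members, the height above the reactant at its lowest located minimum; no lower barrier is named where the two lie within 1.0 kcal/mol; the free energies are for 298.15 K, each molecule taken as an ideal gas at 1 atm.

In electronic energy the calculation gives 44.9 kcal/mol for the trifluoromethyl member and 43.6 kcal/mol for the cyclobutyl member; between the two lies a gap of 1.3 kcal/mol, the cyclobutyl member being the lower.

The trifluoromethyl member's barrier stands at 40.5 kcal/mol and the cyclobutyl member's at 38.8 kcal/mol in free energy: the two lie 1.7 kcal/mol apart, and the cyclobutyl member has the lower barrier.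

The barriers move by -4.4 kcal/mol for the trifluoromethyl member and by -4.8 kcal/mol for the cyclobutyl member between electronic energy and free energy; the gap between the two, counted as the cyclobutyl member's barrier less the trifluoromethyl member's, changes from -1.3 kcal/mol to -1.7 kcal/mol, by 0.4 kcal/mol.

With 65 pairs of 69 reactions of this class counted, a single barrier moves by a median of 5.0 kcal/mol, the gap of a pair by a median of 1.0 kcal/mol, signs left aside; eight of ten gaps stay within 1.9 kcal/mol; of the 24 pairs with a called gap in electronic energy the order is the same in free energy for 16, the other way round for 1 and too close to call for 7; the class's count takes in this pair too.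

Turning to a further pair of the class, what the gap is in electronic energy serves as the estimate in free energy, and eight of ten stay within 1.9 kcal/mol of that; against a gap's 1.0 kcal/mol, a barrier's own median move is 5.0 kcal/mol: twice as much or more; these numbers leave aside how near the harmonic treatment comes to the truth.

This pair's own move of the gap, 0.4 kcal/mol, lies within the 1.9 kcal/mol that covers eight cases of ten; the pair's order holds: the cyclobutyl member has the lower barrier in electronic energy and in free energy.

How often such an estimate holds was counted on some computed cases of the class; for further cases it may hold less often.

Outside that comparison, on the same geometries, the more reliable ωB97M-V/def2-TZVP gives electronic barriers of 34.8 kcal/mol for the trifluoromethyl member and 33.4 kcal/mol for the cyclobutyl member.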